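`CCC[C@H:4]([CH2:9][CH:2]=[CH2:7])[CH:3]=[CH2:6]`

At the saddle point the reacting atoms C4, C3, C6, C7, C2 and C9 form a ring of six atoms, and its shape is a chair. The starting molecule is `CCC[C@H:4]([CH2:9][CH:2]=[CH2:7])[CH:3]=[CH2:6]`. In it C4 is a stereocentre that carries a propyl chain, the vinyl group C3, C6 and the allyl group C9, C2, C7. The two terminal methylene carbons, C6 and C7, are joined to each other by no bond in the drawn reactant, while C4 and C9 are linked by a single bond in the middle of the chain of reacting atoms. The product is `CCC/[CH:4]=[CH:3]\[CH2:6][CH2:7][CH:2]=[CH2:9]`. Reading one structure against the other, C7-C6 forms and C9-C4 breaks. C4-C3 rises to a double bond, and C3-C6 drops to a single bond. On the allyl side, C2-C9 rises to a double bond, and C7-C2 drops to a single bond. One sigma bond is thus exchanged for another, and both double bonds move by one position; the number of double bonds is the same on both sides. The new inner double bond carries the propyl chain on one end and the butenyl chain on the other.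

Two questions are open. How high does the chair lie above the reactant? How does the number differ from one level to another when the structures are kept as they were optimised?

For what comes next, energies are given in electronic energy at B3LYP-D3(BJ)/def2-SVP in the gas phase, unless something else is named, and a barrier is counted from the reactant at its lowest located minimum. The optimised structures yield a barrier in electronic energy above the reactant at its lowest located minimum at B3LYP-D3(BJ)/def2-SVP in the gas phase that comes to 32.4 kcal/mol. Between the two dienes the same calculation finds a -1.3 kcal/mol reaction energy in electronic energy between the separate, relaxed molecules of the two sides at B3LYP-D3(BJ)/def2-SVP in the gas phase.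

The other levels are single points on these structures. The first of them keeps the name of the functional and takes another basis set, and it gives a barrier in electronic energy above the reactant at its lowest located minimum at B3LYP-D3(BJ)/6-31G(d)//B3LYP-D3(BJ)/def2-SVP in the gas phase that comes to 31.8 kcal/mol. As for the difference, set against B3LYP-D3(BJ)/def2-SVP, B3LYP-D3(BJ)/6-31G(d)//B3LYP-D3(BJ)/def2-SVP moves the barrier, counted from the reactant at its lowest located minimum, by 0.6 kcal/mol, which counts as about the same, both in electronic energy in the gas phase. The reaction energy there is a -1.3 kcal/mol reaction energy in electronic energy between the separate, relaxed molecules of the two sides at B3LYP-D3(BJ)/6-31G(d)//B3LYP-D3(BJ)/def2-SVP in the gas phase.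

The next level yields a barrier in electronic energy above the reactant at its lowest located minimum at M06-2X/6-31G(d)//B3LYP-D3(BJ)/def2-SVP in the gas phase that comes to 35.6 kcal/mol. In comparison, set against B3LYP-D3(BJ)/def2-SVP, M06-2X/6-31G(d)//B3LYP-D3(BJ)/def2-SVP raises the barrier, counted from the reactant at its lowest located minimum, by 3.3 kcal/mol, both in electronic energy in the gas phase. For the two sides it finds a -0.6 kcal/mol reaction energy in electronic energy between the separate, relaxed molecules of the two sides at M06-2X/6-31G(d)//B3LYP-D3(BJ)/def2-SVP in the gas phase.

Two levels remain. One of them returns a barrier in electronic energy above the reactant at its lowest located minimum at ωB97X-D/def2-SVP//B3LYP-D3(BJ)/def2-SVP in the gas phase that comes to 38.6 kcal/mol, and set against B3LYP-D3(BJ)/def2-SVP, ωB97X-D/def2-SVP//B3LYP-D3(BJ)/def2-SVP raises the barrier, counted from the reactant at its lowest located minimum, by 6.3 kcal/mol, both in electronic energy in the gas phase. The other returns a barrier in electronic energy above the reactant at its lowest located minimum at ωB97X-D/6-311+G(d,p)//B3LYP-D3(BJ)/def2-SVP in the gas phase that comes to 38.6 kcal/mol. Here set against B3LYP-D3(BJ)/def2-SVP, ωB97X-D/6-311+G(d,p)//B3LYP-D3(BJ)/def2-SVP raises the barrier, counted from the reactant at its lowest located minimum, by 6.2 kcal/mol, both in electronic energy in the gas phase.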